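Look at the drawing of `O=[C:1]1[CH2:6][CH:8]=[C:2](C2CCC2)[CH2:3][O:5]1`: a six-membered ring with the ester group built into it, C1 carrying the carbonyl oxygen and O5 sitting in the ring. C1 has a methylene neighbour, C6, and O5 has another, C3. Between those two methylenes lies the ring double bond, with one hydrogen on C8 and the cyclobutyl group on C2.

Two bonds must break to reach the products: C6-C1 and C3-O5. The result is carbon dioxide, `O=[C:1]=[O:5]`, made of C1 and its two oxygens, and the diene `[CH2:6]=[CH:8][C:2](=[CH2:3])C1CCC1`, built from C6, C8, C2 and C3 with the cyclobutyl group still on C2. In the same step C6-C8 rises to a double bond, C2-C3 rises to a double bond, O5-C1 rises to a double bond and C8-C2 drops to a single bond.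

The saddle point of this step and the minima on both sides were optimised at B3LYP-D3(BJ)/def2-SVP in the gas phase. Every other level here is a single point on those structures. Two things are open for a chemist who wants to plan around such a number. What does a change of level do to the barrier for losing carbon dioxide from this ring? And how high is that barrier at each level?

Throughout, energies are given in electronic energy at B3LYP-D3(BJ)/def2-SVP in the gas phase, unless something else is named, and a barrier is counted from the reactant at its lowest located minimum. Each of the other two levels swaps both the functional and the basis set. For the first of them, in electronic energy in the gas phase, the change from B3LYP-D3(BJ)/def2-SVP to M06-2X/6-31G(d)//B3LYP-D3(BJ)/def2-SVP raises the barrier, counted from the reactant at its lowest located minimum, by 8.6 kcal/mol. For the second, in electronic energy in the gas phase, the change from B3LYP-D3(BJ)/def2-SVP to ωB97X-D/def2-TZVP//B3LYP-D3(BJ)/def2-SVP raises the barrier, counted from the reactant at its lowest located minimum, by 4.7 kcal/mol.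

Now the heights themselves. For the loss of carbon dioxide from `O=C1CC=C(C2CCC2)CO1`, the barrier in electronic energy above the reactant at its lowest located minimum in the gas phase, always with the saddle point and the minima on both sides as optimised at B3LYP-D3(BJ)/def2-SVP, comes to 41.2 kcal/mol at B3LYP-D3(BJ)/def2-SVP, 49.9 kcal/mol at M06-2X/6-31G(d) and 46.0 kcal/mol at ωB97X-D/def2-TZVP.

The other figure a chemist looks for is the energy between the two sides, with the ring on one and carbon dioxide plus the diene on the other. What does that come to at each level? The calculation has a reaction energy of 2.9 kcal/mol in electronic energy between the separate, relaxed molecules of the two sides at B3LYP-D3(BJ)/def2-SVP in the gas phase. Next comes a reaction energy of 8.1 kcal/mol in electronic energy between the separate, relaxed molecules of the two sides at M06-2X/6-31G(d)//B3LYP-D3(BJ)/def2-SVP in the gas phase. Last comes a reaction energy of 0.8 kcal/mol in electronic energy between the separate, relaxed molecules of the two sides at ωB97X-D/def2-TZVP//B3LYP-D3(BJ)/def2-SVP in the gas phase.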